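`O=[N+]([O-])c1cccc([CH2:1][C:6]Cl)c1`

A: C1 carries a benzene ring, with a nitro group meta to the side chain, and two hydrogens, one of them H1. Next to it stands C6, which carries a chlorine and, as drawn, has only two bonds, one to C1 and one to that chlorine.

B: Then draw the step.

A: `O=[N+]([O-])c1cccc([CH2:1][C:6]Cl)c1>>O=[N+]([O-])c1cccc(/[CH:1]=[CH:6]/Cl)c1`

B: What has to change between the two ends?

A: The step drawn here, read from left to right, is a 1,2-shift of hydrogen in a singlet carbene. H1-C6 forms, H1-C1 breaks, and C1-C6 rises to a double bond.

B: So what is open? How high is the saddle point between these two structures? And when we name one number for it, which kind of energy do we mean, which level of theory, which medium? How far does the number move when any of these changes?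

A: We need a convention to start from. The level is ωB97M-V/def2-TZVP//B3LYP-D3(BJ)/def2-SVP in the gas phase and the energies are given in electronic energy, unless something else is named; a barrier is counted from the reactant at its lowest located minimum.

B: Then begin with the bare value.

A: The calculation gives a barrier of 8.8 kcal/mol in electronic energy above the reactant at its lowest located minimum at ωB97M-V/def2-TZVP//B3LYP-D3(BJ)/def2-SVP in the gas phase.

B: Add the zero-point energy.

A: The step then has a barrier of 6.9 kcal/mol in electronic energy with zero-point energy above the reactant at its lowest located minimum at ωB97M-V/def2-TZVP//B3LYP-D3(BJ)/def2-SVP in the gas phase.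

B: And the enthalpy of activation?

A: It is the heat taken up at constant pressure on the way from the reactant to the saddle point. For this hydrogen shift, the computed value is a barrier of 6.6 kcal/mol in enthalpy above the reactant at its lowest located minimum at ωB97M-V/def2-TZVP//B3LYP-D3(BJ)/def2-SVP in the gas phase.

B: Free energy next, with all modes harmonic.

A: That treatment yields a barrier of 8.0 kcal/mol in free energy (harmonic, 1 atm) above the reactant at its lowest located minimum at ωB97M-V/def2-TZVP//B3LYP-D3(BJ)/def2-SVP in the gas phase.

B: What about the low modes handled after Grimme?

A: With them the step has a barrier of 7.3 kcal/mol in free energy (low modes after Grimme, 1 atm) above the reactant at its lowest located minimum at ωB97M-V/def2-TZVP//B3LYP-D3(BJ)/def2-SVP in the gas phase.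

B: Does the standard state move either number?

A: The harmonic treatment at the other standard state shows a barrier of 8.0 kcal/mol in free energy (harmonic, 1 M) above the reactant at its lowest located minimum at ωB97M-V/def2-TZVP//B3LYP-D3(BJ)/def2-SVP in the gas phase. The treatment after Grimme there shows a barrier of 7.3 kcal/mol in free energy (low modes after Grimme, 1 M) above the reactant at its lowest located minimum at ωB97M-V/def2-TZVP//B3LYP-D3(BJ)/def2-SVP in the gas phase.

B: Now keep the geometries and exchange the level.

A: Side by side, the barrier in electronic energy above the reactant at its lowest located minimum in the gas phase, always with the saddle point and the minima on both sides as optimised at B3LYP-D3(BJ)/def2-SVP, comes to 9.2 kcal/mol at B3LYP-D3(BJ)/def2-SVP, 10.1 kcal/mol at B3LYP-D3(BJ)/6-31G(d), 8.2 kcal/mol at M06-2X/6-31G(d) and 8.8 kcal/mol at ωB97M-V/def2-TZVP.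

B: Take each one against the level of the geometry.

A: In electronic energy in the gas phase, the change from B3LYP-D3(BJ)/def2-SVP to B3LYP-D3(BJ)/6-31G(d)//B3LYP-D3(BJ)/def2-SVP moves the barrier, counted from the reactant at its lowest located minimum, by 0.9 kcal/mol, which counts as about the same. Then, in electronic energy in the gas phase, the change from B3LYP-D3(BJ)/def2-SVP to M06-2X/6-31G(d)//B3LYP-D3(BJ)/def2-SVP moves the barrier, counted from the reactant at its lowest located minimum, by 1.0 kcal/mol, which counts as about the same.

B: Does a surrounding medium move the number?

A: Two continuum models enter here, each for two solvents. For the conductor-like model, going from the gas phase to a conductor-like polarizable continuum model of toluene at B3LYP-D3(BJ)/def2-SVP, in electronic energy, moves the barrier, counted from the reactant at its lowest located minimum, by 0.1 kcal/mol, which counts as about the same. Its second solvent gives this: going from the gas phase to a conductor-like polarizable continuum model of acetonitrile at B3LYP-D3(BJ)/def2-SVP, in electronic energy, moves the barrier, counted from the reactant at its lowest located minimum, by 0.2 kcal/mol, which counts as about the same. For the other model, going from the gas phase to the SMD (solvation model based on density) continuum model of toluene at B3LYP-D3(BJ)/def2-SVP, in electronic energy, moves the barrier, counted from the reactant at its lowest located minimum, by 1.0 kcal/mol, which counts as about the same. In its second solvent, going from the gas phase to the SMD (solvation model based on density) continuum model of acetonitrile at B3LYP-D3(BJ)/def2-SVP, in electronic energy, lowers the barrier, counted from the reactant at its lowest located minimum, by 1.2 kcal/mol.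

B: Where does the step lead?

A: The step has a reaction energy of -59.4 kcal/mol in electronic energy between the minima at the two ends of the path at ωB97M-V/def2-TZVP//B3LYP-D3(BJ)/def2-SVP in the gas phase. The step shows a reaction energy of -64.3 kcal/mol in electronic energy between the minima at the two ends of the path at B3LYP-D3(BJ)/def2-SVP in the gas phase.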